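In the step `C[N:3]([C:9](N)=O)[CH2:5][OH:4]>>C[N:3]=[CH2:5].N[C:9](=O)[OH:4]`, which bonds change between the labelled atoms, what does the barrier come to in two kinds of calculation, where does this step stand among its class, and what is to be allowed for on a next step of that class? The step has to make C9-O4 and to break N3-C9 and C5-O4, while C5-N3 rises to a double bond. By its class are meant the steps of two public data sets, computed anew, that share its pattern of bonds formed, broken and changed in order between the same elements. The reactant is an open-chain urea. Its carbonyl carbon C9 bears the doubly bonded oxygen, an unsubstituted amino group and N3. N3 is a tertiary nitrogen: it holds C9, a methyl group and the methylene carbon C5, and it bears no hydrogen. C5 bears two hydrogens and the hydroxyl oxygen O4. The reacting atoms are linked in the reactant as the chain O4, C5, N3, C9, and C9-O4 joins the two ends of that chain. N3, C5, O4 and C9 form a ring of four atoms at the saddle point. Each hydrogen stays on the atom that bears it in the reactant, and the methyl group and the amino group keep their places on N3 and C9. One molecule gives two. One product is the imine `[CH2:5]=[N:3]C`: C5-N3 is its new double bond, with the methyl group on N3 and a methylene end at C5. The other is carbamic acid `N[C:9](=O)[OH:4]`: C9-O4 is its new bond, and C9 now bears the hydroxyl group in the place of N3. On geometries from B3LYP-D3(BJ)/def2-SVP throughout: electronic energies in the gas phase, with barriers from the minimum at the reactant end of the path. 70.2 kcal/mol at B3LYP/def2-SVP, 70.3 kcal/mol at B3LYP-D3(BJ)/def2-SVP: this step's barrier moves by +0.1 kcal/mol between the two. Eight of ten of the 143 steps of its class computed alike show a move between -1.0 kcal/mol and +0.3 kcal/mol, with a median of -0.3 kcal/mol: this step lies inside that span. Between B3LYP/def2-SVP and B3LYP-D3(BJ)/def2-SVP the class's median move is small, -0.3 kcal/mol: on a next step of this class computed alike it is the allowance that counts: 0.7 kcal/mol around the barrier at B3LYP/def2-SVP with the median added, as in eight of ten or more of these steps. For this step the sum is 69.9 kcal/mol and the barrier at B3LYP-D3(BJ)/def2-SVP 70.3 kcal/mol: 0.4 kcal/mol apart, within the allowance; with nothing added the two barriers lie 0.1 kcal/mol apart; this step is itself among the 143 steps counted.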